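`C/[C:6](C(=O)C(F)(F)F)=[S+:9]\[O-:7].C[C:1]#[C:8]Br`

C6-C1 and O7-C8 are the two bonds to make in `C/[C:6](C(=O)C(F)(F)F)=[S+:9]\[O-:7].C[C:1]#[C:8]Br>>C[C@@:6]1(C(=O)C(F)(F)F)[S:9][O:7][C:8](Br)=[C:1]1C`, the bromo member. Both form in the same step and close a five-membered ring of C6, S9, O7, C8 and C1. Nothing is drawn as breaking outright, but C6-S9 drops to a single bond and C1-C8 drops from a triple to a double bond. Reading the partners: in `C/[C:6](=[S+:9]\[O-:7])C(=O)C(F)(F)F`, C6 carries a methyl group and a carbonyl group bearing a trifluoromethyl group, and S9 carries O7. The alkyne `C[C:1]#[C:8]Br` has a methyl group on C1 and bromine on C8.

The second member changes one thing, the group on C8: `C/[C:6](C(=O)C(F)(F)F)=[S+:9]\[O-:7].C[C:1]#[C:8]CC#N>>C[C@:6]1(C(=O)C(F)(F)F)[S:9][O:7][C:8](CC#N)=[C:1]1C`, the cyanomethyl member. C8 now carries a methylene with the cyano group at its far end. The change sits directly on an atom that gains a bond, through O7-C8, and C1, the carbon that takes up C6-C1, is its neighbour.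

Open questions for later me: how high is the barrier in each member? What charge does C8 carry at the transition state? How far have the two new bonds come? Where does the step end?

Barrier first. For the energies, here the level is ωB97M-V/def2-TZVP//B3LYP-D3(BJ)/def2-SVP in the gas phase, energies are told in electronic energy and a barrier is measured from the separated molecules, save where something else is named. With the swap of the group on C8, from the bromo member to the cyanomethyl member the barrier in electronic energy above the separated molecules at ωB97M-V/def2-TZVP//B3LYP-D3(BJ)/def2-SVP in the gas phase goes down by 2.5 kcal/mol, from 26.9 kcal/mol to 24.4 kcal/mol.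

Now the transition states, where by bond order is meant the Wiberg bond order in the IAO basis, by charge the IAO charge, at B3LYP-D3(BJ)/def2-SVP. In the bromo member's transition state the reacting atoms form a ring of five atoms, with the carbonyl group on C6 s-cis to the C6-S9 bond, and in the cyanomethyl member's a ring of five atoms, with that carbonyl group again s-cis.

Start with O7-C8, the bond at the changed group. What does its carbon carry? The charge on C8 at the transition state of the cyanomethyl member, 0.03 e, is more positive than that at the transition state of the bromo member, -0.12 e.

Then C6-C1, and the rest of the reacting atoms: how far have the new bonds come, and how evenly do they change? The two members are about the same in the mean share of their change in bond order that the two forming bonds have made, the charge on C6, the charge on O7, the charge on C1 and the synchronicity, all at the transition state. As for the place of the saddle point along the path, the transition state is early in both members.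

Where does each path end? The products are the rings `CC1=C(Br)OS[C@@]1(C)C(=O)C(F)(F)F` and `CC1=C(CC#N)OS[C@]1(C)C(=O)C(F)(F)F`, and between them the reaction energy in electronic energy between the separate, relaxed molecules of the two sides at ωB97M-V/def2-TZVP//B3LYP-D3(BJ)/def2-SVP in the gas phase for the cyanomethyl member, -50.3 kcal/mol, is higher than that for the bromo member, -52.7 kcal/mol.

Last, the pair of barriers again, from the geometry calculation: the barrier in electronic energy above the separated molecules at B3LYP-D3(BJ)/def2-SVP in the gas phase for the bromo member, 16.7 kcal/mol, is higher than that for the cyanomethyl member, 14.1 kcal/mol.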